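`C1=C[C@@H:7]2[C@H](C1)[NH:2]2`

Let us start with the bonds. N2-H7 forms, C7-H7 breaks, and C7-N2 breaks. That is the whole list, and all three changes belong to the same step.

We draw the reactant, `C1=C[C@@H:7]2[C@H](C1)[NH:2]2`. It is a bicycle: a five-membered carbon ring carrying one double bond, joined along one edge to a three-membered ring that contains N2. C7 is one of the two carbons of that small ring, it bears H7, and its other neighbour is a carbon of the double bond. N2 carries one hydrogen of its own.

Now the product, `C1=[C-:7][C@@H]([NH2:2])C[CH+]1`. The small ring is gone, so only the five-membered ring remains. N2 stays on the other carbon of the former small ring and now holds two hydrogens, one of them H7. C7 has no hydrogen, is drawn with a negative formal charge and takes part in the double bond. A positive formal charge is drawn on a ring carbon next to the other end of that double bond. The hydrogen therefore travels from C7 to the nitrogen that departs from the same carbon.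

At the saddle point the reacting atoms C7, H7 and N2 form a ring of three atoms.

What do we want to know? How high is the climb to that saddle point, and where does the product end lie relative to the reactant end? And how much does each answer depend on the level chosen for the energy? Before any figure goes on the board we fix our convention: energies are given in electronic energy at B3LYP-D3(BJ)/def2-SVP in the gas phase, unless something else is named, and a barrier is counted from the minimum at the reactant end of the path.

For the climb, the calculation gives a barrier in electronic energy above the minimum at the reactant end of the path at B3LYP-D3(BJ)/def2-SVP in the gas phase that comes to 63.6 kcal/mol. For the product end it gives a reaction energy in electronic energy between the minima at the two ends of the path at B3LYP-D3(BJ)/def2-SVP in the gas phase that comes to 52.1 kcal/mol.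

We keep these structures and take away the dispersion term. The calculation then gives a barrier in electronic energy above the minimum at the reactant end of the path at B3LYP/def2-SVP//B3LYP-D3(BJ)/def2-SVP in the gas phase that comes to 63.9 kcal/mol. In the calculation, at B3LYP-D3(BJ)/def2-SVP, in electronic energy, the D3(BJ) dispersion term moves the barrier, counted from the minimum at the reactant end of the path, by 0.2 kcal/mol, which counts as about the same. The product end appears with a reaction energy in electronic energy between the minima at the two ends of the path at B3LYP/def2-SVP//B3LYP-D3(BJ)/def2-SVP in the gas phase that comes to 52.4 kcal/mol.

Next level on the board. Here we find a barrier in electronic energy above the minimum at the reactant end of the path at M06-2X/def2-TZVP//B3LYP-D3(BJ)/def2-SVP in the gas phase that comes to 66.0 kcal/mol. According to the calculation, in electronic energy in the gas phase, the change from B3LYP-D3(BJ)/def2-SVP to M06-2X/def2-TZVP//B3LYP-D3(BJ)/def2-SVP raises the barrier, counted from the minimum at the reactant end of the path, by 2.4 kcal/mol. For the two ends it gives a reaction energy in electronic energy between the minima at the two ends of the path at M06-2X/def2-TZVP//B3LYP-D3(BJ)/def2-SVP in the gas phase that comes to 56.1 kcal/mol.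

One level remains. The calculation yields a barrier in electronic energy above the minimum at the reactant end of the path at ωB97M-V/def2-TZVP//B3LYP-D3(BJ)/def2-SVP in the gas phase that comes to 63.5 kcal/mol. The two ends come with a reaction energy in electronic energy between the minima at the two ends of the path at ωB97M-V/def2-TZVP//B3LYP-D3(BJ)/def2-SVP in the gas phase that comes to 51.7 kcal/mol. As for the shift, in electronic energy in the gas phase, the change from B3LYP-D3(BJ)/def2-SVP to ωB97M-V/def2-TZVP//B3LYP-D3(BJ)/def2-SVP moves the barrier, counted from the minimum at the reactant end of the path, by 0.1 kcal/mol, which counts as about the same.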